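Start with what you can read off the drawing: `CC[CH:6]=[C:1]=O.CC(C)[CH:7]=[C:9]=O>>CC[C@H:6]1[C:1](=O)[C@H:7](C(C)C)[C:9]1=O`. What sits on the reacting atoms? In the left-hand molecule, C6 carries an ethyl group and one hydrogen and is doubly bonded to C1, and C1 carries a doubly bonded oxygen. In the right-hand molecule, C7 carries an isopropyl group and one hydrogen and is doubly bonded to C9, and C9 carries a doubly bonded oxygen. The step drawn here, read from left to right, is a [2+2] cycloaddition of two ketenes to a cyclobutane-1,3-dione. Which atoms are joined? Each carbon with an alkyl group bonds to the oxygen-bearing carbon of the other molecule: C6-C9 forms, and C1-C7 forms. Within the two molecules, C6-C1 drops to a single bond, and C7-C9 drops to a single bond. What do you get? You get a four-membered ring of C6, C1, C7 and C9, in which the two carbonyl carbons, C1 and C9, stand opposite each other. The ethyl group on C6 and the isopropyl group on C7 sit on the other two ring positions, and the product is drawn with a defined configuration at both of these carbons. Barriers are told in electronic energy, at B3LYP-D3(BJ)/def2-SVP; each barrier stands above the separated molecules; a solvent model enters by single points alone, on the geometries optimised in the gas phase. This step's barrier is 14.0 kcal/mol in the gas phase and 10.9 kcal/mol in a conductor-like polarizable continuum model of toluene; that makes a shift of -3.1 kcal/mol. Among the steps counted for the class, 51 in all, this change of medium moves the barrier by -2.5 kcal/mol in the median; -3.5 kcal/mol to -1.7 kcal/mol covers eight of ten steps; this step is not one of the counted; it lies within that span. Where a further step of this class comes in, the barrier in the conductor-like model of toluene is estimated as the one in the gas phase less 2.5 kcal/mol, the margin being 1.0 kcal/mol, the span's greatest distance from the median; no error of a continuum model is in that margin, only the spread of the shift. For the step at hand, 14.0 kcal/mol less 2.5 kcal/mol gives 11.5 kcal/mol, and the calculation in the conductor-like model of toluene has 10.9 kcal/mol; the two lie 0.6 kcal/mol apart, inside the margin; the barrier in the gas phase, left as it is, lies 3.1 kcal/mol from the value computed in the conductor-like model of toluene.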